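A: Here is the drawing: `c1ccc(-c2nc3c(nc[n:4][c:7]3[NH:3][C:2]([C@@H:1]3CCCN3)=[O:5])[nH]2)cc1`. Walk me along it, starting at the far end.

B: First comes a phenyl ring, bonded to the carbon that lies between the two nitrogens of a five-membered ring. That ring is fused to a six-membered ring holding two nitrogens of its own.

A: Where does the chain leave that ring system?

B: At C7, which sits next to the ring nitrogen N4. C7 carries N3, and N3 holds H3 and the carbonyl carbon C2. On C2 sit O5 and C1. C1 is a stereocentre in a saturated five-membered ring, and that ring contains one nitrogen bearing a hydrogen.

A: Where do the numbers for this molecule come from?

B: The neural network potential OrbMol v2 provided energies and structures.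

A: And what happens along C2-N3?

B: What happens here is a turn about the bond from carbon to nitrogen in an N-aryl amide.

A: Which groups change sides around that bond?

B: H3 and C7 trade places: H3 is on the side of O5 at the start, C7 at the end.

A: The drawing leaves several things open. How far round has the bond gone at each of the three points, and how long is it there?

B: The dihedral angle O5-C2-N3-H3 runs from about 0° at the start to 100° at the transition state and to about 175° at the end. The dihedral angle O5-C2-N3-C7 reads -61° in the transition structure, against about 180° at the start and about 0° at the end. C2-N3 runs from 1.40 Å at the start to 1.45 Å at the transition state and to 1.39 Å at the end.

A: Does N3 stay in one plane, and does the fused ring system tilt about N3-C7?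

B: The angle sum at N3 goes from 360° at the start to about 355° at the saddle point and to 360° at the end. At the start the tilt about N3-C7, counted from flat, is about 5°, at the transition state about 20°, at the end about 10°.

A: What about the carbonyl group and its bond to the saturated ring?

B: At the start C2-O5 is 1.21 Å, at the transition state 1.20 Å, at the end 1.20 Å. At the transition state C2-C1 reads 1.51 Å; it is 1.53 Å at the start and 1.53 Å at the end.

A: Does the saturated ring stay still while all this happens?

B: A turn about C2-C1 comes with the motion.

A: Is this the one way round for the bond?

B: Only one of the two ways over the top was computed.

A: What stands behind the calculated values?

B: The potential was built to copy ωB97M-V in def2-TZVPD.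

A: Then how much energy does the motion take?

B: Barriers start from the starting form, in gas-phase electronic energy.

A: The path crosses an 11.1 kcal/mol barrier.

B: The path was traced from one starting conformer.

A: The end lies 4.5 kcal/mol above the start.

B: That leaves 6.6 kcal/mol for the reverse step.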